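Here is the step as drawn: `C=[CH:6]/[C:8](N)=[CH:4]\N>>C=[C:6]1[CH:4](N)[CH:8]1N`. Start with the groups at the reacting atoms: C8 and C4 each carry an amino group, C4 also carries one hydrogen, and C6 carries H6 and a methylene end joined to it by a double bond. This step is classed by the bonds that change in it: a carbon-carbon bond forms, a carbon-hydrogen bond forms, a carbon-hydrogen bond breaks and a carbon-carbon double bond becomes a single bond; the other members are steps that start from one molecule, taken from a public data set and computed anew, that share this pattern. The class takes in which changing bonds share an atom and leaves out all else in a structure; in size the members go up to 9 non-hydrogen atoms. What is the reactant, then? It is an open chain of four carbon atoms with two double bonds, C6 standing between the methylene end and C8, and C8 doubly bonded to C4. Which bonds change? The C6-H6 bond breaks and the C8-H6 bond forms, with the hydrogen passing to the neighbouring carbon. C4-C6 is a new bond, and C8-C4 drops to a single bond. At the saddle point the reacting atoms C4, C6, H6 and C8 form a ring of four atoms. And the product? It is a three-membered carbon ring made of C4, C6 and C8, in which C6 now bears the methylene end outside the ring and C8 bears its amino group and the former H6. Electronic energies in the gas phase, barriers from the minimum at the reactant end of the path; both levels on geometries from B3LYP-D3(BJ)/def2-SVP. Between M06-2X/def2-TZVP and ωB97M-V/def2-TZVP this step's barrier moves by +0.9 kcal/mol: from 90.5 kcal/mol to 91.4 kcal/mol. For that change the class's median is -0.5 kcal/mol over 53 steps computed alike; eight of ten lie between -2.0 kcal/mol and +0.8 kcal/mol; this step lies over the upper end of that span. In the median the class hardly moves, by -0.5 kcal/mol: what matters is the allowance; what carries over to a next step computed alike is the barrier at M06-2X/def2-TZVP plus the class's median, with an allowance of 1.5 kcal/mol, as an estimate of the barrier at ωB97M-V/def2-TZVP: eight of ten or more of the counted steps lay inside. If nothing is added, this step's barrier at M06-2X/def2-TZVP is 0.9 kcal/mol off the one at ωB97M-V/def2-TZVP; the class's median added gives a sum of 90.0 kcal/mol, 1.4 kcal/mol away: within the allowance; on this step the median added makes the miss larger, not smaller; the allowance is the longer of the span's two sides from the median, so a step beyond the end nearer the median can still lie within the allowance. The 53 steps counted include this step.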